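`FC(F)(F)/[C:4]([CH:5]=[CH2:1])=[CH:6]/[CH3:8]`

Let us begin at the board with what the drawing gives us. The trifluoromethyl group sits on C4, the middle carbon of a chain that runs from C8 through C6, C4 and C5 to C1. C8 is a methyl carbon on C6 and carries H8. C1 is a methylene end on C5. So the group stands on neither of the two carbons that share the hydrogen between them. We write the step out in full: `FC(F)(F)/[C:4]([CH:5]=[CH2:1])=[CH:6]/[CH3:8]>>FC(F)(F)/[C:4](=[CH:5]/[CH3:1])[CH:6]=[CH2:8]`.

Reading across the arrow, H8-C8 breaks and H8-C1 forms. As drawn, C8-C6 rises to a double bond, C4-C5 rises to a double bond, C6-C4 drops to a single bond and C5-C1 drops to a single bond.

The step drawn here, read from left to right, is a [1,5]-sigmatropic hydrogen shift.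

The molecules on the two sides of this step are the same, though atoms have changed places: the step is degenerate.

From the structures alone, what should we look for? The forecaster reasoned that the two sides were one molecule with its labels exchanged. It concluded that symmetry would put the transition state at the midpoint of the path. The forecaster expected H8-C8 and H8-C1 to change together, with neither bond leading. The forecaster pictured a single saddle and one continuous stage. The forecaster argued that the trifluoromethyl group would have only a small influence on the barrier, because C4 kept its bonding pattern through the shift. It reasoned from slow thermal shifts of this type in simple pentadienes to a number for that barrier.

Now we turn to the calculation and agree on our terms: energies are given in electronic energy at B3LYP-D3(BJ)/def2-SVP in the gas phase and a barrier is counted from the minimum at the reactant end of the path, unless something else is named. The bond orders are of Wiberg's kind, in the IAO basis and the charges are IAO charges.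

We follow H8 and its two carbons, C8 and C1: once 4% of the stretch of the path in which the bonds change lies behind, the electronic energy at B3LYP-D3(BJ)/def2-SVP in the gas phase has come to 13.9 kcal/mol above the minimum at the reactant end of the path; H8-C1 measures 2.02 Å (bond order 0.05), H8-C8 measures 1.11 Å (0.89).

Where does the transition state lie? The transition state lies at 50% of the stretch of the path in which the bonds change.

Again we look at H8, C8 and C1: once 50% of the stretch of the path in which the bonds change lies behind, the electronic energy at B3LYP-D3(BJ)/def2-SVP in the gas phase has come to 33.4 kcal/mol above the minimum at the reactant end of the path; H8-C1 measures 1.44 Å (bond order 0.46), H8-C8 measures 1.43 Å (0.46).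

The blind forecast that the transition state would be central holds: at the transition state the two forming and breaking bonds stand, on average, at 50% of their change in bond order; under 40% counts as early and over 60% as late, so it is central; the per cent of the stretch measures something else, the place on the way.

For the climb to that point, the calculation gives a 37.6 kcal/mol barrier at ωB97M-V/def2-TZVP//B3LYP-D3(BJ)/def2-SVP in the gas phase, in electronic energy, above the minimum at the reactant end of the path. Beside it stands a 33.4 kcal/mol barrier at B3LYP-D3(BJ)/def2-SVP in the gas phase, in electronic energy, above the minimum at the reactant end of the path.

The blind forecast of 34.0 kcal/mol for the barrier in electronic energy above the minimum at the reactant end of the path at B3LYP-D3(BJ)/def2-SVP in the gas phase lies 0.6 kcal/mol over the calculated value and counts as a hit.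

Do H8-C8 and H8-C1 change together or one after the other? The blind forecast that the two bonds would change together along the path is left without a verdict here.

We can still mark each bond on the board: H8-C8 reaches half of its change at 49% of the stretch of the path in which the bonds change, and H8-C1 reaches half of its change at 51% of that stretch.

As for the shape of the path, the blind forecast that the path would run in one stage holds: along the path the bonds change in one stage.

The path goes on beyond the point at 50% of the stretch of the path in which the bonds change: the energy there is still 33.4 kcal/mol above the minimum at the product end of the path.

The calculation finds a 0.0 kcal/mol reaction energy at B3LYP-D3(BJ)/def2-SVP in the gas phase, in electronic energy, between the minima at the two ends of the path.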